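The forecaster had before it the two drawn structures, the list of bonds that change, and the level and medium that were to be used; it had no energy, no distance and no bond order. The reactant is `C[C@@H:6](OC(F)(F)F)/[CH:2]=[CH:8]\[CH:1]=[CH2:3]` and the product is `C/[C:6](OC(F)(F)F)=[CH:2]\[CH:8]=[CH:1]/[CH3:3]`. In the reactant, H6 is bonded to C6, a saturated carbon that also carries a methyl group and a trifluoromethoxy group. C6 is joined to C2, and the chain continues through C8 and C1 to the terminal methylene carbon C3. The drawing fixes what must happen. H6-C6 breaks and H6-C3 forms. C6-C2 rises to a double bond and C2-C8 drops to a single bond. C8-C1 rises to a double bond and C1-C3 drops to a single bond.

From this the forecaster reasoned that the hydrogen would migrate in a cyclic array, with every loss of bonding compensated by a gain. It reasoned that the barrier of the unsubstituted framework should be the point of departure and that the two groups on C6 would bring it down. The methyl group was expected to ease the release of H6. The oxygen on C6 was expected to count for more, since the forecaster thought that its lone pair would conjugate with the new double bond at C6 in the product. The forecaster argued that a part of this stabilisation would already be felt at the saddle point, and that the trifluoromethyl part would weaken the effect but should leave some of it. With the product expected to be the more stable side, the breaking bond should be stretched less than the forming bond is still long. The forecaster judged that the hydrogen would nonetheless lie about midway between the two carbons, and it guessed a central transition state.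

The calculation can be followed in the same sequence, geometry before energy. H6 starts from an H6-C6 distance of 1.10 Å at the reactant end of the path. The optimised saddle point has an H6-C6 distance of 1.44 Å at the transition state. For this breaking bond, the forecast of 1.40 Å for H6-C6 came out 0.04 Å too short, which counts as a hit. On the other side of the migrating hydrogen the structure has an H6-C3 distance of 1.41 Å. The forecast of 1.47 Å for H6-C3 came out 0.06 Å too long, which counts as a hit.

How far the bonding has shifted is a separate question from the distances; here charges are IAO charges and bond orders are Wiberg bond orders in the IAO basis, at B3LYP-D3(BJ)/def2-SVP. By that measure H6-C6 stands at 52% of its change in bond order at the transition state, and H6-C3 stands at 49% of its change in bond order. The carbon chain at the same point shows C6-C2 with a bond order of 1.31, C2-C8 with a bond order of 1.48 and C8-C1 with a bond order of 1.44. As to where the saddle point lies on the path, the blind forecast that the transition state would be central holds: the saddle point is central.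

There remain the energies, for which the level is ωB97M-V/def2-TZVP//B3LYP-D3(BJ)/def2-SVP in the gas phase and the energies are given in electronic energy, unless something else is named; a barrier is counted from the minimum at the reactant end of the path. The two minima are separated by a -3.5 kcal/mol reaction energy in electronic energy between the minima at the two ends of the path at ωB97M-V/def2-TZVP//B3LYP-D3(BJ)/def2-SVP in the gas phase. The migration of H6 passes over a barrier in electronic energy above the minimum at the reactant end of the path at ωB97M-V/def2-TZVP//B3LYP-D3(BJ)/def2-SVP in the gas phase that comes to 36.5 kcal/mol. Regarding this height, the blind forecast of 32.0 kcal/mol for the barrier in electronic energy above the minimum at the reactant end of the path at ωB97M-V/def2-TZVP//B3LYP-D3(BJ)/def2-SVP in the gas phase came out 4.5 kcal/mol too low.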